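`CC/[CH:9]=[N+:8](/C)[O-:3].FC(F)(F)[C:6]#[N:4]`

An ethyl group and one hydrogen sit on the carbon C9 of the nitrone, and a methyl group and the oxygen O3 sit on its nitrogen N8; the other molecule carries a trifluoromethyl group on C6, the carbon of its cyano group, whose nitrogen is N4: `CC/[CH:9]=[N+:8](/C)[O-:3].FC(F)(F)[C:6]#[N:4]>>CC[C@@H:9]1[N:8](C)[O:3][C:6](C(F)(F)F)=[N:4]1`. The step drawn here, read from left to right, is a 1,3-dipolar cycloaddition of a nitrone to a cyano group. The nitrone brings three atoms, C9, N8 and O3, drawn with a double bond between C9 and N8, a formal positive charge on N8 and a formal negative charge on O3. The cyano group brings two atoms, C6 and N4, joined by a triple bond. Two bonds form: C9-N4 forms between the carbon end of the nitrone and the cyano nitrogen, and O3-C6 forms between the oxygen end and the cyano carbon. C9-N8 drops to a single bond, and N4-C6 drops from a triple to a double bond. The product is an uncharged five-membered ring with one oxygen and two nitrogens in it; C9 is now a stereocentre bearing N4, and C6 now bears O3.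

Barriers from the separated molecules, in electronic energy, in the gas phase, on geometries optimised at B3LYP-D3(BJ)/def2-SVP. This step's barrier is 2.3 kcal/mol at B3LYP-D3(BJ)/def2-SVP and 4.6 kcal/mol at ωB97M-V/def2-TZVP: it moves by +2.3 kcal/mol. The moves of 57 steps computed alike in its class have the median +3.2 kcal/mol; eight of ten are found in the span from +1.6 kcal/mol to +4.0 kcal/mol: this step lies inside that span. The barrier at ωB97M-V/def2-TZVP of a next step computed alike is estimated by its barrier at B3LYP-D3(BJ)/def2-SVP with the class's median added, give or take 1.6 kcal/mol: the sum lay that near in eight of ten or more of the steps counted. With nothing added this step's barriers at B3LYP-D3(BJ)/def2-SVP and at ωB97M-V/def2-TZVP lie 2.3 kcal/mol apart; the sum with the median is 5.5 kcal/mol, 0.9 kcal/mol the distance left: within the allowance. This step is not among the 57 steps counted.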